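Student: When dimethylamine adds across the nitrogen-nitrogen double bond of a methoxy diazene, what moves along the path, and how high is the hill?

Tutor: Let us start with what the drawings show. The two reactants are `[H]/[N:4]=[N:7]\OC` and `C[NH:8]C`. In the diazene, N4 carries a hydrogen and N7 carries the methoxy group. In the amine, N8 carries two methyl groups and the hydrogen H8. The product is `CO[NH:7][NH:4][N:8](C)C`. Compare the two sides. N8-N4 forms and N7-H8 forms, while N8-H8 breaks. The double bond N7-N4 drops to a single bond. Both partners are neutral, and so is the product. The four reacting atoms N8, N4, N7 and H8 make up a ring of four atoms at the transition state.

Somebody who saw only these drawings made a forecast, and its reasoning is worth hearing. The forecaster reasoned that the lone pair on N8 would attack N4 at the outset. That attack should build negative character on N7, which would then pull H8 across. The forecaster therefore expected N8-N4 to change before N8-H8. It pictured a single saddle point, yet it expected a path in two stages, one of nitrogen-nitrogen bond making and one in which the proton would slide over. The transition state should sit midway, to the forecaster, with the new bond partly made and the proton about to move. For the height, the forecaster argued that the proton would have to cross a tight four-membered arrangement and that the amine proton should be weakly acidic. A definite value for the barrier was guessed from these two points.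

Now we walk the path itself. Two conventions come beforehand. For every energy, what follows is electronic energy at B3LYP-D3(BJ)/def2-SVP in the gas phase wherever nothing else is named, with each barrier counted from the complex of the two partners. For the bonds, bond orders are Wiberg bond orders in the IAO basis and charges are IAO charges.

Look at the middle of the stretch and ask where H8 stands between its two nitrogen atoms: at 50% of the stretch of the path in which the bonds change the electronic energy at B3LYP-D3(BJ)/def2-SVP in the gas phase is 55.4 kcal/mol above the complex of the two partners, with N7-H8 at 1.90 Å (bond order 0.06), N8-N4 at 1.67 Å (0.56), N8-H8 at 1.03 Å (0.82).

Where does the top of the hill lie? The transition state comes at 71% of the stretch of the path in which the bonds change. The climb to it is a barrier in electronic energy above the complex of the two partners at B3LYP-D3(BJ)/def2-SVP in the gas phase that comes to 69.2 kcal/mol. A second treatment of the same geometries yields a barrier in electronic energy above the complex of the two partners at ωB97M-V/def2-TZVP//B3LYP-D3(BJ)/def2-SVP in the gas phase that comes to 68.0 kcal/mol. On the height, the blind forecast of 33.0 kcal/mol for the barrier in electronic energy above the complex of the two partners at B3LYP-D3(BJ)/def2-SVP in the gas phase was 36.2 kcal/mol too low.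

Next, look at the product end of the stretch, again with an eye on H8 and its two neighbours: at 98% of the stretch of the path in which the bonds change the electronic energy at B3LYP-D3(BJ)/def2-SVP in the gas phase is 35.7 kcal/mol above the complex of the two partners, with N7-H8 at 1.04 Å (bond order 0.83), N8-N4 at 1.52 Å (0.96), N8-H8 at 1.82 Å (0.07).

What about the sequence of the bonds? The blind forecast that N8-N4 would change before N8-H8 along the path holds: along the path N8-H8 lags behind N8-N4. For the two bonds to the hydrogen, along the path N8-H8 and N7-H8 change together.

Then the place of the saddle point among the bond changes. The blind forecast that the transition state would be central holds: judged by how far the bond changes have come, the transition state is central.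

The number of stages remains, and here the forecast that the path would run in two stages does not hold: the path has a single stage.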